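What lay before the forecaster in this case was the reaction as drawn, `COC(=O)[N:7]=[N+:5]=[N-:3].C[C:1](C)=[CH:4]C1CC1>>COC(=O)[N:7]1[N:5]=[N:3][C@H:4](C2CC2)[C:1]1(C)C`, with the bonds that change, the level and the medium. The calculated numbers lay out of its sight. The drawing gives neither the distances at the saddle point, nor the height of the barrier, nor the position of the saddle point along the path; those the forecaster had to reason toward.

The step drawn here, read from left to right, is a 1,3-dipolar cycloaddition of an azide to an alkene. Partner A is `COC(=O)[N:7]=[N+:5]=[N-:3]`, which bears N3, N5 and N7, and partner B is `C[C:1](C)=[CH:4]C1CC1`, which bears C1 and C4.

In partner A the ester group stands on N7, and N3 is the terminal nitrogen of the chain N7, N5, N3. In partner B two methyl groups stand on C1 and a cyclopropyl group stands on C4. C1 carries no hydrogen, and C4 carries one. N7-C1 and N3-C4 are the two new bonds, and they close a five-membered ring of N7, N5, N3, C4 and C1. C1-C4 drops to a single bond, and N7-N5 drops to a single bond.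

The forecaster reasoned that the ester group on N7 would make partner A poor in electrons and that partner B would be rich in them. The forecaster reasoned that partner B would donate into the empty orbital of partner A, and it expected that orbital to have its largest coefficient on N3. The forecaster expected N3-C4 to be the shorter forming bond at the transition state, since it judged C4 the less encumbered carbon. It expected N7-C1 to be clearly the longer, because C1 would carry two methyl groups and would become the more encumbered end. The forecaster reasoned that the good match of the partners would ease the electronic barrier, and it expected the union of two molecules to add an entropic cost in free energy. The forecaster reasoned that both forming bonds would still be long beside the ring bonds of the product, and it concluded that the transition state would be central.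

The saddle point between the two sides has a single imaginary frequency of 295i cm-1, and along the path the bonds change in one stage. Of the stretching of the two forming bonds in the imaginary mode, N7-C1 makes up 31%. At the carbon with the two methyl groups, the optimised structure has N7-C1 at 2.24 Å at the transition state. The forecast of 2.45 Å for N7-C1 is 0.21 Å longer than the calculated value. At the carbon with the cyclopropyl group, the same structure shows N3-C4 at 2.16 Å. The forecast of 2.15 Å for N3-C4 is 0.01 Å shorter than the calculated value and counts as a hit. The ring of the product carries N7-C1 at 1.48 Å at the product end of the path and N3-C4 at 1.48 Å.

The height of the climb is the next matter. Here the level is ωB97M-V/def2-TZVP//B3LYP-D3(BJ)/def2-SVP in the gas phase, energies are told in free energy (low modes after Grimme, 1 M) and a barrier is measured from the separated molecules, save where something else is named. Level after level on the same structures (the saddle point and the minima on both sides, from B3LYP-D3(BJ)/def2-SVP), the barrier in free energy (low modes after Grimme, 1 M) above the separated molecules in the gas phase reads 25.1 kcal/mol at B3LYP-D3(BJ)/def2-SVP, 31.7 kcal/mol at M06-2X/6-311+G(d,p), 29.9 kcal/mol at PBE0-D3(BJ)/def2-TZVP, 30.0 kcal/mol at ωB97X-D/def2-SVP and 32.6 kcal/mol at ωB97M-V/def2-TZVP. The blind forecast of 25.0 kcal/mol for the barrier in free energy (low modes after Grimme, 1 M) above the separated molecules at ωB97M-V/def2-TZVP//B3LYP-D3(BJ)/def2-SVP in the gas phase lies 7.6 kcal/mol under the calculated value. The step as a whole carries a reaction energy of -16.0 kcal/mol at ωB97M-V/def2-TZVP//B3LYP-D3(BJ)/def2-SVP in the gas phase, in free energy (low modes after Grimme, 1 M), between the separate, relaxed molecules of the two sides.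

The remaining question is where the saddle point stands on the path. Here by bond order is meant the Wiberg bond order in the IAO basis, by charge the IAO charge, at B3LYP-D3(BJ)/def2-SVP. The two forming bonds show N7-C1 with a bond order of 0.24 at the transition state and N3-C4 with a bond order of 0.34. The same saddle point has C1-C4 with a bond order of 1.48, N7-N5 with a bond order of 1.33 and N5-N3 with a bond order of 2.13. Between the partners, partner A has taken up 0.19 e of charge at the transition state, and partner B has given up 0.19 e of charge at the transition state. The calculation reports a synchronicity of 0.85 at the transition state. N7-C1 stands at 26% of its change in bond order at the transition state, and N3-C4 stands at 35% of its change in bond order. On average the two forming bonds stand at 31% of their change in bond order. The blind forecast that the transition state would be central does not hold: the saddle point is early.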